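Two bonds have to be made in `N#CC[N:7]=[N+:5]=[N-:1].COC(=O)c1ccc([C:3]#[CH:4])cc1>>COC(=O)c1ccc(-[c:3]2[n:7](CC#N)[n:5][n:1][cH:4]2)cc1`: N7-C3 and N1-C4. As drawn, from left to right, this step is a 1,3-dipolar cycloaddition of an azide to an alkyne.

The azide `N#CC[N:7]=[N+:5]=[N-:1]` is a chain of three nitrogen atoms, N7, N5 and N1: N7 carries the cyanomethyl group, N5 the formal positive charge and N1 the formal negative charge. The alkyne `[CH:4]#[C:3]c1ccc(C(=O)OC)cc1` has C3 and C4 joined by a triple bond; C3 carries the benzene ring, which bears an ester group at the para position, and C4 carries a hydrogen. The product `COC(=O)c1ccc(-[c:3]2[cH:4][n:1][n:5][n:7]2CC#N)cc1` holds a five-membered ring of three nitrogen atoms and two carbon atoms. Going round that ring, the atoms read C3, N7, N5, N1, C4. N7 is bonded to C3, so the cyanomethyl group and the benzene ring stand on neighbouring ring atoms, and C4 keeps its hydrogen.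

No bond is drawn as breaking outright. C3-C4, a triple bond on the left of the arrow, is a ring bond on the right; N7-N5 and N5-N1, drawn double on the left, are ring bonds as well. The ester group and the cyano group are drawn alike on both sides.

The drawing fixes which atoms are joined; it leaves open how high the path climbs and where along it the transition state stands. The terms of the account come next. Here the level is B3LYP-D3(BJ)/def2-SVP in the gas phase, energies are told in electronic energy and a barrier is measured from the complex of the two partners, save where something else is named. The bond orders are of Wiberg's kind, in the IAO basis.

Along the path, the atoms to watch are N7, C3, N1 and C4. At 24% of the stretch of the path in which the bonds change, the electronic energy at B3LYP-D3(BJ)/def2-SVP in the gas phase is 18.9 kcal/mol above the complex of the two partners, with N7-C3 at 2.29 Å (bond order 0.20), N1-C4 at 2.16 Å (0.28).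

Where does the transition state lie? The transition state lies at 28% of the stretch of the path in which the bonds change.

How high is it? The climb comes out as a barrier that comes to 19.1 kcal/mol above the complex of the two partners, in electronic energy at B3LYP-D3(BJ)/def2-SVP in the gas phase. Beside it stands a barrier that comes to 23.2 kcal/mol above the complex of the two partners, in electronic energy at ωB97M-V/def2-TZVP//B3LYP-D3(BJ)/def2-SVP in the gas phase.

How far have the two forming bonds changed at that saddle point? The two forming bonds have made 22% of their change in bond order at the transition state, on average: by that measure (under 40% early, over 60% late) it is early; where it lies on the way, in per cent of the stretch, is another measure. Along the path the bonds change in one stage.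

Beyond the transition state, the atoms to look at are again N7, C3, N1 and C4. At 96% of the stretch of the path in which the bonds change, the electronic energy at B3LYP-D3(BJ)/def2-SVP in the gas phase is 51.5 kcal/mol below the complex of the two partners, with N7-C3 at 1.48 Å (bond order 1.12), N1-C4 at 1.40 Å (1.26). The point at 96% of that stretch is not the path's end: its energy stands 14.4 kcal/mol above the minimum at the product end of the path. The calculation finds a -65.9 kcal/mol reaction energy between the minima at the two ends of the path, in electronic energy at B3LYP-D3(BJ)/def2-SVP in the gas phase.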